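`C/[N+:4]([O-:6])=[CH:2]/c1ccccc1F.C[C:1]#[C:5]C(F)(F)F`

At the saddle point of this step the reacting atoms form a ring of five: C2, N4, O6, C5 and C1. The step as drawn is `C/[N+:4]([O-:6])=[CH:2]/c1ccccc1F.C[C:1]#[C:5]C(F)(F)F>>C[N:4]1[O:6][C:5](C(F)(F)F)=[C:1](C)[C@H:2]1c1ccccc1F`. As drawn, from left to right, this step is a 1,3-dipolar cycloaddition of a nitrone to an alkyne.

In the left-hand molecule N4 carries a methyl group and a positive charge, O6 carries a negative charge, and C2 is double-bonded to N4 and holds the benzene ring with its fluorine. In the other molecule C1 and C5 share a triple bond, with a methyl group on C1 and the trifluoromethyl group on C5. Two bonds form, C2-C1 and O6-C5. C2-N4 drops to a single bond, and C1-C5 stands as a double bond in the product, a five-membered ring.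

A synthetic chemist has three plain questions here. How high is the barrier? How much energy comes out between the two sides? How far do these numbers differ from level to level?

The saddle point and the minima on both sides were optimised at B3LYP-D3(BJ)/def2-SVP, and every other level here is a single point on those structures. The setting, unless another is named: electronic energy, B3LYP-D3(BJ)/def2-SVP, the gas phase, with a barrier measured from the separated molecules. The optimised structures come with a barrier that comes to 9.0 kcal/mol above the separated molecules, in electronic energy at B3LYP-D3(BJ)/def2-SVP in the gas phase. For the whole step the calculation has a reaction energy that comes to -43.4 kcal/mol between the separate, relaxed molecules of the two sides, in electronic energy at B3LYP-D3(BJ)/def2-SVP in the gas phase.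

Now the single points, beginning with the two levels that share the functional of the optimisation and carry no dispersion term. The first of these two shows a barrier that comes to 18.9 kcal/mol above the separated molecules, in electronic energy at B3LYP/def2-SVP//B3LYP-D3(BJ)/def2-SVP in the gas phase. From B3LYP-D3(BJ)/def2-SVP to B3LYP/def2-SVP//B3LYP-D3(BJ)/def2-SVP the barrier, counted from the separated molecules, rises by 9.9 kcal/mol; both barriers are in electronic energy in the gas phase. The step as a whole comes out with a reaction energy that comes to -34.4 kcal/mol between the separate, relaxed molecules of the two sides, in electronic energy at B3LYP/def2-SVP//B3LYP-D3(BJ)/def2-SVP in the gas phase.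

The second has another basis set, and with it the saddle point stands at a barrier that comes to 18.4 kcal/mol above the separated molecules, in electronic energy at B3LYP/6-31G(d)//B3LYP-D3(BJ)/def2-SVP in the gas phase. From B3LYP-D3(BJ)/def2-SVP to B3LYP/6-31G(d)//B3LYP-D3(BJ)/def2-SVP the barrier, counted from the separated molecules, rises by 9.4 kcal/mol; both barriers are in electronic energy in the gas phase. Across the step there is a reaction energy that comes to -36.1 kcal/mol between the separate, relaxed molecules of the two sides, in electronic energy at B3LYP/6-31G(d)//B3LYP-D3(BJ)/def2-SVP in the gas phase.

Three levels remain, with other functionals and another basis set. The next one yields a barrier that comes to 12.9 kcal/mol above the separated molecules, in electronic energy at PBE0-D3(BJ)/def2-TZVP//B3LYP-D3(BJ)/def2-SVP in the gas phase. From B3LYP-D3(BJ)/def2-SVP to PBE0-D3(BJ)/def2-TZVP//B3LYP-D3(BJ)/def2-SVP the barrier, counted from the separated molecules, rises by 3.9 kcal/mol; both barriers are in electronic energy in the gas phase. Its figure for the step is a reaction energy that comes to -44.8 kcal/mol between the separate, relaxed molecules of the two sides, in electronic energy at PBE0-D3(BJ)/def2-TZVP//B3LYP-D3(BJ)/def2-SVP in the gas phase.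

Then comes a barrier that comes to 15.3 kcal/mol above the separated molecules, in electronic energy at M06-2X/def2-TZVP//B3LYP-D3(BJ)/def2-SVP in the gas phase. From B3LYP-D3(BJ)/def2-SVP to M06-2X/def2-TZVP//B3LYP-D3(BJ)/def2-SVP the barrier, counted from the separated molecules, rises by 6.3 kcal/mol; both barriers are in electronic energy in the gas phase. From reactants to ring, the calculation shows a reaction energy that comes to -43.4 kcal/mol between the separate, relaxed molecules of the two sides, in electronic energy at M06-2X/def2-TZVP//B3LYP-D3(BJ)/def2-SVP in the gas phase.

The last level in this series brings a barrier that comes to 16.6 kcal/mol above the separated molecules, in electronic energy at ωB97X-D/def2-TZVP//B3LYP-D3(BJ)/def2-SVP in the gas phase. From B3LYP-D3(BJ)/def2-SVP to ωB97X-D/def2-TZVP//B3LYP-D3(BJ)/def2-SVP the barrier, counted from the separated molecules, rises by 7.6 kcal/mol; both barriers are in electronic energy in the gas phase. For the finished ring it has a reaction energy that comes to -43.3 kcal/mol between the separate, relaxed molecules of the two sides, in electronic energy at ωB97X-D/def2-TZVP//B3LYP-D3(BJ)/def2-SVP in the gas phase.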